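In `CS(=O)(=O)/[CH:8]=[CH:4]/[CH:3]=[CH2:1]` the methylsulfonyl group sits on C8, at one end of a chain of four carbons, C8, C4, C3 and C1, with double bonds at C4-C8 and C1-C3. C1, at the other end, is a methylene end and carries only hydrogens. In `COC(=O)C[CH:5]=[O:2]` C5 is the aldehyde carbon, double-bonded to O2, and a methylene group next to C5 links it to the methyl ester group.

Which atoms meet, and which bonds change? The step is drawn as `CS(=O)(=O)/[CH:8]=[CH:4]/[CH:3]=[CH2:1].COC(=O)C[CH:5]=[O:2]>>COC(=O)C[C@H:5]1[CH2:1][CH:3]=[CH:4][C@H:8](S(C)(=O)=O)[O:2]1`. As drawn, from left to right, this step is a hetero-Diels-Alder reaction of a diene with a heterodienophile. C1-C5 forms and C8-O2 forms, so two new bonds close a ring of six atoms: C1, C3, C4, C8, O2 and C5. C5-O2 drops to a single bond, C1-C3 drops to a single bond, C4-C8 drops to a single bond, and C3-C4 rises to a double bond. The product holds O2 between C5 and C8, and each of these two carbons keeps its substituent.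

What shape does the saddle point take? There the reacting atoms form a ring of six atoms, and the arrangement is exo.

How high does that saddle point lie? One saddle point can be quoted with several numbers, all correct, so the convention comes at once. Throughout, energies are given in electronic energy at ωB97M-V/def2-TZVP//B3LYP-D3(BJ)/def2-SVP in the gas phase and a barrier is counted from the separated molecules, unless something else is named. For this pair of molecules the calculation finds a barrier that comes to 23.9 kcal/mol above the separated molecules, in electronic energy at ωB97M-V/def2-TZVP//B3LYP-D3(BJ)/def2-SVP in the gas phase.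

What becomes of that number when the structures stay and the level of theory changes? One set of structures, the saddle point and the minima on both sides as optimised at B3LYP-D3(BJ)/def2-SVP, gives a barrier in electronic energy above the separated molecules in the gas phase of 13.5 kcal/mol at B3LYP-D3(BJ)/def2-SVP, 18.3 kcal/mol at M06-2X/6-31G(d), 24.4 kcal/mol at M06-2X/def2-TZVP and 23.9 kcal/mol at ωB97M-V/def2-TZVP.

How far does each number move against the level on which the geometries were optimised? With B3LYP-D3(BJ)/def2-SVP as the reference, M06-2X/6-31G(d)//B3LYP-D3(BJ)/def2-SVP gives a barrier, counted from the separated molecules, that is 4.8 kcal/mol higher, in electronic energy in the gas phase. Likewise, with B3LYP-D3(BJ)/def2-SVP as the reference, M06-2X/def2-TZVP//B3LYP-D3(BJ)/def2-SVP gives a barrier, counted from the separated molecules, that is 10.9 kcal/mol higher, in electronic energy in the gas phase.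

Where does the step lead, once the ring is closed? The path ends with a reaction energy that comes to -16.9 kcal/mol between the minima at the two ends of the path, in electronic energy at B3LYP-D3(BJ)/def2-SVP in the gas phase. The step closes with a reaction energy that comes to -19.9 kcal/mol between the minima at the two ends of the path, in electronic energy at ωB97M-V/def2-TZVP//B3LYP-D3(BJ)/def2-SVP in the gas phase.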